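A: The forecaster saw only the structures, the bonds that change, the level, the medium and what was asked. Every number of the calculation was hidden from it. Drawn with labels, the step is `COC(=O)[C:4](/[CH:5]=[CH:1]/c1ccncc1)=[N+:7]=[N-:3]>>COC(=O)[C:4]1=[CH:5][C@@H:1](c2ccncc2)[N:3]=[N:7]1`.

B: What can be read off the drawing?

A: C4 carries the ester group and the diazo unit, whose nitrogens are N7 and then N3 at the end. C4 is also joined to C5, and C5 is doubly bonded to C1, which bears the pyridyl ring. C1-N3 closes the ring, C5-C4 gains double-bond character, and C1-C5 and C4-N7 drop to single bonds. The drawn product holds a five-membered ring containing both nitrogens. The step drawn here, read from left to right, is a 1,5-electrocyclisation of a vinyldiazo compound to a 3H-pyrazole.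

B: What did the forecaster make of the groups at the two ends?

A: The forecaster mistakenly reasoned that the ester group on C4 would make N3 more nucleophilic, when an ester withdraws electron density and makes N3 less so. It thought the pyridyl ring would make C1 a more electrophilic terminus, and it expected this to lower the barrier, but that premise is probably mistaken, as such a ring mainly makes the far alkene carbon, C5, more electrophilic.

B: Any cost on the other side?

A: The forecaster assumed that the trans alkene would have to rotate to bring C1 within reach of N3, at some cost in conjugation. It still expected a barrier under those of all-carbon trienes because the diazo nitrogen would be a soft, polarizable terminus.

B: And the shape of the transition state?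

A: The forecaster argued that a closure with an electrophilic terminus, as it took C1 to be, should be reached early, with C1-N3 still stretched. It reasoned that a strongly downhill step should likewise put the transition state on the early side.

B: Now the calculation. How high is the climb?

A: What follows is electronic energy at ωB97M-V/def2-TZVP on geometries from B3LYP-D3(BJ)/def2-SVP in the gas phase wherever nothing else is named, with each barrier counted from the reactant at its lowest located minimum. For this step the calculation arrives at a barrier in electronic energy above the reactant at its lowest located minimum at ωB97M-V/def2-TZVP//B3LYP-D3(BJ)/def2-SVP in the gas phase that comes to 28.4 kcal/mol. The blind forecast of 17.0 kcal/mol for the barrier in electronic energy above the reactant at its lowest located minimum at ωB97M-V/def2-TZVP//B3LYP-D3(BJ)/def2-SVP in the gas phase lies 11.4 kcal/mol under the calculated value.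

B: What marks the saddle point?

A: The optimised structure has a single imaginary frequency of 342i cm-1.

B: And the two ends of the step?

A: The step as a whole carries a reaction energy of -1.5 kcal/mol in electronic energy between the separate, relaxed molecules of the two sides at ωB97M-V/def2-TZVP//B3LYP-D3(BJ)/def2-SVP in the gas phase. At this level the step is closer to thermoneutral than the forecaster expected.

B: Which distances does the new bond pass through?

A: The geometry has C1-N3 measuring 1.50 Å at the product end of the path and C1-N3 measuring 2.16 Å at the transition state. The forecast of 2.15 Å for C1-N3 is 0.01 Å shorter than the calculated value and counts as a hit.

B: How far have the bond orders moved?

A: Bond orders are Wiberg bond orders in the IAO basis and charges are IAO charges, at B3LYP-D3(BJ)/def2-SVP. The calculation shows a C1-N3 bond order of 0.43 at the transition state, a C5-C4 bond order of 1.47 and a C1-C5 bond order of 1.32. Between the nitrogens stands an N7-N3 bond order of 2.14. C1-N3 has covered 41% of the way to its product bond order. Along the path the bonds change in one stage.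

B: Where does that put the transition state on the path?

A: The blind forecast that the transition state would be early does not hold: the transition state is central.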